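`Cl[C:4]#[N+:7][N-:6]c1ccccc1.CO[CH:1]=[CH2:3]`

The ring of atoms in which the bonds change holds five atoms at the saddle point, C4, N7, N6, C1 and C3, and the labels in the reaction as drawn let you pick them out: `Cl[C:4]#[N+:7][N-:6]c1ccccc1.CO[CH:1]=[CH2:3]>>CO[C@@H:1]1[N:6](c2ccccc2)[N:7]=[C:4](Cl)[CH2:3]1`. As drawn, from left to right, this step is a 1,3-dipolar cycloaddition of a nitrile imine to an alkene.

I read this the way I read any scheme on a group meeting slide, one partner at a time, starting from the atoms that carry labels. One partner is `Cl[C:4]#[N+:7][N-:6]c1ccccc1`. Its reacting atoms make a chain that runs C4, N7, N6. C4 is a carbon with a chlorine on it and a triple bond to N7. N7 carries a formal plus charge and has no group of its own; its only neighbours are C4 and N6. N6 carries a formal minus charge and holds a phenyl group. Each end of the chain therefore bears one group: chlorine at the carbon end, phenyl at the nitrogen end.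

The other partner is `[CH2:3]=[CH:1]OC`, methyl vinyl ether. Its reacting atoms are C1 and C3, joined by a double bond. C1 holds one hydrogen and the methoxy group, attached through its oxygen. C3 is a plain methylene end with two hydrogens and no other group.

Now the bookkeeping of the bonds. C4-C3 forms and joins the chlorine-bearing carbon to the methylene end. N6-C1 forms and joins the phenyl-bearing nitrogen to the methoxy-bearing carbon. No bond is drawn as breaking. C3-C1 drops to a single bond. C4-N7 drops to a double bond.

The product is `CO[C@H:1]1[CH2:3][C:4](Cl)=[N:7][N:6]1c1ccccc1`, and the formal charges are gone from the drawing. Every group stays on the atom that brought it: chlorine on C4, phenyl on N6, methoxy on C1. C3 is now a methylene link between C1 and C4, and N7 is bonded to C4 and N6 within the new ring. C1 now carries four different neighbours, namely hydrogen, the methoxy oxygen, N6 and C3, and the product is drawn with one configuration at that carbon. The methoxy-bearing carbon and the phenyl-bearing nitrogen are direct neighbours in the product.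

At B3LYP-D3(BJ)/def2-SVP in the gas phase: electronic energies, counted from the complex of the two partners; a bond's progress is the share made of its change in Wiberg bond order between the path's two ends. The step has a barrier of 5.4 kcal/mol and a reaction energy of -64.8 kcal/mol. At the saddle point C4-C3 measures 2.41 Å (bond order 0.21) and N6-C1 measures 2.60 Å (bond order 0.12). 16%: so far, on the mean, the two forming bonds have come at the saddle point; over 273 steps of the class, computed alike, the median is 23%, and the middle eight tenths run from 19% to 26%: this step lies under the lower end of that span. Of these steps the half with a reaction energy of -56.0 kcal/mol or under has its saddle points at a median of 22%, the other half at 25%: in this class the bonds have come less far at the saddle points of the more downhill steps; this step is of the more downhill half. Three classes, computed alike and ordered by their median reaction energies, each with that median and, behind it, the median of how far the bonds have come at its saddle points: this step's class, 273 steps: -56.0 kcal/mol, 23%; a cycloreversion of a primary ozonide to a carbonyl oxide and a carbonyl compound, 32 steps: -10.1 kcal/mol, 54%; a 1,3-shift of a silyl group from nitrogen to oxygen, 46 steps: +9.2 kcal/mol, 51%. Eight of ten or more of the steps of this step's class keep within 4 points of its median; allow for as much on a next step of the class; less far the more downhill that next step is.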